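`F[C:2]([CH:4]=[CH2:7])=[CH2:6].O=C1CC[CH:3]=[C:1]1Br`

Six carbons make up the ring in which everything happens at the saddle point: C1 and C3 of the bromo enone, and C6, C2, C4 and C7 of the fluoro diene. The diene `[CH2:7]=[CH:4][C:2](=[CH2:6])F` carries its fluorine on C2. The ring ketone `O=C1CC[CH:3]=[C:1]1Br` carries bromine on C1, the carbon next to the carbonyl group. Written with labels, the step is `F[C:2]([CH:4]=[CH2:7])=[CH2:6].O=C1CC[CH:3]=[C:1]1Br>>O=C1CC[C@H:3]2[CH2:6][C:2](F)=[CH:4][CH2:7][C@@:1]12Br`.

Reading the drawn structures, C7-C1 forms and C6-C3 forms. C7-C4, C2-C6 and C1-C3 each drop to a single bond, and C4-C2 rises to a double bond. The product `O=C1CC[C@H:3]2[CH2:6][C:2](F)=[CH:4][CH2:7][C@@:1]12Br` has a new carbon ring joined to the old ketone ring along C1-C3, with bromine still on C1 and fluorine still on C2. The approach found in the calculation is the endo one.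

The saddle point and the minima on both sides were optimised at B3LYP-D3(BJ)/def2-SVP. The other levels are single points on those structures. A synthetic chemist who sees a barrier quoted for such a step has plain questions. How high is it? How far does the number depend on the level named beside it? What does the dispersion term contribute?

To set the terms, barriers are counted from the separated molecules; unless something else is named they are given in electronic energy, in the gas phase, at B3LYP-D3(BJ)/def2-SVP.

The dispersion term comes up at once: at B3LYP-D3(BJ)/def2-SVP, in electronic energy, the D3(BJ) dispersion term lowers the barrier, counted from the separated molecules, by 11.6 kcal/mol. Next the basis set is exchanged: in electronic energy in the gas phase, the change from B3LYP-D3(BJ)/def2-SVP to B3LYP-D3(BJ)/6-31G(d)//B3LYP-D3(BJ)/def2-SVP moves the barrier, counted from the separated molecules, by 0.2 kcal/mol, which counts as about the same. Then comes the remaining level: in electronic energy in the gas phase, the change from B3LYP-D3(BJ)/def2-SVP to PBE0-D3(BJ)/def2-TZVP//B3LYP-D3(BJ)/def2-SVP raises the barrier, counted from the separated molecules, by 1.6 kcal/mol.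

Now the barriers themselves, in that same order. The geometry's own level yields a 12.2 kcal/mol barrier in electronic energy above the separated molecules at B3LYP-D3(BJ)/def2-SVP in the gas phase. With the dispersion term left out, the result is a 23.8 kcal/mol barrier in electronic energy above the separated molecules at B3LYP/def2-SVP//B3LYP-D3(BJ)/def2-SVP in the gas phase. The exchanged basis set brings a 12.0 kcal/mol barrier in electronic energy above the separated molecules at B3LYP-D3(BJ)/6-31G(d)//B3LYP-D3(BJ)/def2-SVP in the gas phase. The remaining single points return a 13.8 kcal/mol barrier in electronic energy above the separated molecules at PBE0-D3(BJ)/def2-TZVP//B3LYP-D3(BJ)/def2-SVP in the gas phase.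

What about the energy of the whole step? For the geometry's own level the computed answer is a reaction energy in electronic energy between the separate, relaxed molecules of the two sides at B3LYP-D3(BJ)/def2-SVP in the gas phase that comes to -43.5 kcal/mol. Leaving the dispersion term out, one finds a reaction energy in electronic energy between the separate, relaxed molecules of the two sides at B3LYP/def2-SVP//B3LYP-D3(BJ)/def2-SVP in the gas phase that comes to -32.9 kcal/mol. The exchanged basis set has a reaction energy in electronic energy between the separate, relaxed molecules of the two sides at B3LYP-D3(BJ)/6-31G(d)//B3LYP-D3(BJ)/def2-SVP in the gas phase that comes to -42.6 kcal/mol. The list closes with a reaction energy in electronic energy between the separate, relaxed molecules of the two sides at PBE0-D3(BJ)/def2-TZVP//B3LYP-D3(BJ)/def2-SVP in the gas phase that comes to -45.9 kcal/mol.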